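`CC[C:4]#[N+:6][CH2-:7].Fc1cc(F)cc(C[C:5]#[CH:3])c1>>CC[C:4]1=[N:6][CH2:7][CH:3]=[C:5]1Cc1cc(F)cc(F)c1`

`[CH:4]#[N+:6][CH2-:7].Fc1cc(F)cc(C[C:5]#[CH:3])c1>>Fc1cc(F)cc(C[C:5]2=[CH:3][CH2:7][N:6]=[CH:4]2)c1`

The pair shown is made of two reactions of a single class: each time, from left to right as drawn, a 1,3-dipolar cycloaddition of a nitrile ylide to an alkyne.

C4 is the one position at which the two reactions differ: the ethyl member carries an ethyl group there, the hydrogen member a hydrogen atom. The left-hand side of each reaction holds two molecules. One is the nitrile ylide, a chain of C4, N6 and C7 with a carbon-nitrogen triple bond, a formal positive charge on N6 and a formal negative charge on the methylene end C7. The other, in both members, is a terminal alkyne: C3 bears a hydrogen atom, and C5 bears a methylene link to a benzene ring with two fluorine atoms. The right-hand side of each reaction is one uncharged molecule containing a ring of five atoms. In that molecule, C4-C5 is a new bond and C7-C3 is a new bond. C5-C3, triple on the left, is a double bond on the right, and the carbon-nitrogen triple bond of the ylide is likewise a double bond on the right. No bond is gone entirely; the two formal charges are gone. The changed group sits directly on C4 on both sides: on the left at the end of the ylide chain, on the right on a ring atom that holds the new bond C4-C5 and a double bond to N6.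

The same structures, those optimised in the gas phase, are used in both media; for both members the reaction energy is taken between the separate, relaxed molecules of the two sides, right-hand side less left-hand side; only the medium changes; the reaction energies stay electronic and at B3LYP-D3(BJ)/def2-SVP; lower means more negative or less positive, and a lower member is named only where the two differ by more than 1.0 kcal/mol.

In the gas phase, -95.0 kcal/mol is computed as the reaction energy of the ethyl member, -92.8 kcal/mol as that of the hydrogen member; the ethyl member's reaction energy is the lower of the two, by 2.2 kcal/mol.

Taken in a conductor-like polarizable continuum model of toluene, the reaction energy is -94.4 kcal/mol in the ethyl member's case and -92.2 kcal/mol in the hydrogen member's; the two differ by 2.2 kcal/mol, with the ethyl member the lower.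

Subtracting the ethyl member's reaction energy from the hydrogen member's gives the energy of a formal exchange: the hydrogen member's reaction forwards, the ethyl member's backwards.

From the gas phase to the conductor-like model of toluene, +0.6 kcal/mol is the shift of the ethyl member's reaction energy and +0.6 kcal/mol that of the hydrogen member's; the difference is +2.2 kcal/mol both times: unchanged to the tenth.

For 330 counted pairs from 305 reactions of the class, this change of medium shifts a reaction energy by 0.6 kcal/mol and the difference within a pair by 0.2 kcal/mol, median sizes; in eight pairs out of ten the difference changes by at most 0.3 kcal/mol; a lower member is named in the gas phase in 193 pairs; in the conductor-like model of toluene that member stays lower in 183, gives way in none, and the call is too close in 10; this pair was itself counted for the class.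

On a further pair from this class, the difference in the gas phase serves as the estimate in the conductor-like model of toluene, to within 0.3 kcal/mol eight times out of ten; the lower member stays the lower in 183 of 193 pairs that can be ranked; one reaction energy alone shifts by 0.6 kcal/mol in the median, at least double the 0.2 kcal/mol of a difference; the accuracy of the continuum model is not what these counts test.

In this pair the difference is the same to the tenth at both settings, within the rule's 0.3 kcal/mol; the ethyl member stays the lower member, in the gas phase and in the conductor-like model of toluene.

How often such an estimate holds was counted on some computed cases of the class; for further cases it may hold less often.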